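`N#Cc1cccc([C:1]#[N+:5][O-:7])c1.CC/[CH:3]=[CH:9]/C=O>>CC[C@@H:3]1[C:1](c2cccc(C#N)c2)=[N:5][O:7][C@H:9]1C=O`

`Fc1ccc([C:1]#[N+:5][O-:7])cc1.CC/[CH:3]=[CH:9]/C=O>>CC[C@@H:3]1[C:1](c2ccc(F)cc2)=[N:5][O:7][C@H:9]1C=O`

Taken from left to right as drawn, the one reaction is a 1,3-dipolar cycloaddition of a nitrile oxide to an alkene and so is the other.

One change separates the two: the 3-cyanophenyl member has a 3-cyanophenyl group on C1, and the 4-fluorophenyl member has a 4-fluorophenyl group there. Now the left-hand side, the same for both members apart from that group. The nitrile oxide is a chain C1, N5, O7, with a triple bond C1-N5, a single bond N5-O7, a formal plus on N5 and a formal minus on O7. Beside it stands the alkene: C3 bears an ethyl group, C9 a formyl group, and C3-C9 is a double bond.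

The right-hand side is one uncharged molecule built on a five-membered ring of C1, N5, O7, C9 and C3. Two new bonds form, C1-C3 and O7-C9. C3-C9 drops to a single bond. C1-N5 is drawn as a double bond on the right. No bond is drawn as broken: every pair of atoms bonded on the left is still bonded on the right.

Where the changed group sits: on the left the aryl group hangs directly on C1, an atom whose bonds change. On the right it stands on C1 again, now a ring atom next to N5 and C3. The cyano group and the fluorine, the atoms that tell the two aryl groups apart, are further off. The cyano group is meta to the ring carbon bonded to C1, and the fluorine is para to it.

Reactants and products keep the structures optimised at B3LYP-D3(BJ)/def2-SVP, at whichever level their energy is computed; for both members the reaction energy is taken between the separate, relaxed molecules of the two sides, right-hand side less left-hand side; the four reaction energies are electronic energies, computed for the gas phase; lower means more negative or less positive, and a lower member is named only where the two differ by more than 1.0 kcal/mol.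

The 3-cyanophenyl member has a reaction energy of -42.5 kcal/mol at M06-2X/def2-TZVP, the 4-fluorophenyl member one of -41.4 kcal/mol, so that the 3-cyanophenyl member lies 1.1 kcal/mol lower.

At ωB97M-V/def2-TZVP the reaction energy of the 3-cyanophenyl member is -47.1 kcal/mol and that of the 4-fluorophenyl member -46.0 kcal/mol; the difference comes to 1.1 kcal/mol, and the lower value belongs to the 3-cyanophenyl member.

On paper, the 4-fluorophenyl member's reaction forwards and the 3-cyanophenyl member's backwards add up to an exchange, whose energy is the 4-fluorophenyl member's reaction energy less the 3-cyanophenyl member's.

As the level changes, the 3-cyanophenyl member's reaction energy shifts by -4.6 kcal/mol, the 4-fluorophenyl member's by -4.6 kcal/mol; the difference is +1.1 kcal/mol both times: unchanged to the tenth.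

For 865 pairs from 961 reactions of the class, a pair's difference changes by a median of 0.3 kcal/mol, against 4.3 kcal/mol for a reaction energy alone, both as sizes; in eight pairs out of ten the change is 0.7 kcal/mol or less; a lower member is named at M06-2X/def2-TZVP in 595 pairs; at ωB97M-V/def2-TZVP that member stays lower in 561, gives way in none, and the call is too close in 34; this pair was itself counted.

On a further pair from this class, take the difference at ωB97M-V/def2-TZVP to be its value at M06-2X/def2-TZVP: within 0.7 kcal/mol of that value eight times out of ten; the lower member stays the lower in 561 of 595 pairs that can be ranked; single reaction energies are shifted at least twice as much, 4.3 kcal/mol against 0.3 kcal/mol in the median; whether either level is right in itself, these counts do not say.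

The rule holds exactly here: the difference is the same to the tenth at both settings; and the 3-cyanophenyl member keeps the lower reaction energy from M06-2X/def2-TZVP to ωB97M-V/def2-TZVP.

How often such an estimate holds was counted on some computed cases of the class; for further cases it may hold less often.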